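The question is which bonds change in `COC(OC)/[N:6]=[C:4](\C)[N:8](C)[C:9](C)=O>>COC(OC)[N:6](/[C:4](C)=[N:8]/C)[C:9](C)=O`, how high the barrier of that change is, and what is to be allowed for on a next step of its class. As drawn, N8 of the reactant carries a methyl group and an acetyl group, whose carbonyl carbon is C9, and a single bond joins N8 to C4. C4 carries a methyl group and stands double-bonded to N6, and N6 carries a dimethoxymethyl group, whose central carbon holds two methoxy groups and one hydrogen. As drawn, from left to right, this step is a 1,3-shift of an acyl group between the two nitrogens of an amidine. The acyl group of this step is the acetyl group, and C9 keeps its methyl group and its carbonyl oxygen on both sides of the arrow. Reactant and product are isomers, and both are neutral as drawn, with no formal charge on any atom. Two bonds at C9 are involved: C9-N8 breaks and C9-N6 forms. The two bonds at C4 change as well: N8-C4 rises to a double bond, and C4-N6 drops to a single bond. C4 stays bonded to both nitrogens and keeps its methyl group. In the product, N6 bears three single bonds, to C4, to C9 and to the central carbon of the dimethoxymethyl group, while N8 bears its methyl group and the new double bond to C4. The methoxy groups take no part in any of these bond changes. Barriers from the reactant at its lowest located minimum, in electronic energy, in the gas phase, on geometries optimised at B3LYP-D3(BJ)/def2-SVP. The barrier of this step: 27.3 kcal/mol at B3LYP/def2-SVP; 27.6 kcal/mol at B3LYP-D3(BJ)/def2-SVP; the move, +0.3 kcal/mol. Of its class 49 steps are computed alike: for them that move has a median of +0.1 kcal/mol, and eight of ten lie between -0.8 kcal/mol and +0.8 kcal/mol: this step lies inside that span. The class's median move, +0.1 kcal/mol, is small: what counts on a next step of this class computed alike is the allowance: the barrier at B3LYP/def2-SVP with the median added came within 0.9 kcal/mol of the barrier at B3LYP-D3(BJ)/def2-SVP in eight of ten or more of these steps. For this step too the sum came within the allowance: 27.4 kcal/mol, 0.2 kcal/mol from its barrier at B3LYP-D3(BJ)/def2-SVP; without the median added the miss is 0.3 kcal/mol; this step is itself among the 49 steps counted.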